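Start with the groups on the reacting atoms in `C[C:9]1(C)[CH2:6][C:8](=O)[N:1]1c1ccc(C#N)cc1>>C[C:9](C)=[CH2:6].N#Cc1ccc([N:1]=[C:8]=O)cc1`. As drawn, from left to right, this step is a [2+2] cycloreversion of a beta-lactam to an alkene and an isocyanate.

The reactant holds a four-membered ring whose atoms run N1, C8, C6, C9 and back to N1. C9 is a quaternary carbon: it carries two methyl groups and is bonded to N1 and C6 in the ring. C6 is a methylene, with two hydrogens, and it links C9 to the carbonyl carbon C8. C8 bears the carbonyl oxygen outside the ring, and N1-C8 is the amide bond of the lactam. N1 has three carbons on it: C8, C9 and a carbon of a benzene ring, which carries a cyano group para to the nitrogen.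

The two bonds that break, C6-C8 and C9-N1, share no atom. C6 and C9 leave as one molecule, N1 and C8 as the other. C6-C9 rises to a double bond, which gives the alkene `[CH2:6]=[C:9](C)C`, with C6 as a terminal methylene and C9 as the alkene carbon that bears both methyl groups. N1-C8 rises to a double bond, which gives the isocyanate `N#Cc1ccc([N:1]=[C:8]=O)cc1`. In it C8 has two double bonds, one to N1 and one to oxygen, and N1 is bonded to C8 and the benzene ring.

Electronic energies in the gas phase, barriers from the reactant at its lowest located minimum; both levels on geometries from B3LYP-D3(BJ)/def2-SVP. Between B3LYP-D3(BJ)/def2-SVP and ωB97M-V/def2-TZVP this step's barrier moves by +3.0 kcal/mol: from 46.7 kcal/mol to 49.7 kcal/mol. In its class 46 steps are computed alike, median move +2.3 kcal/mol; between +1.4 kcal/mol and +4.7 kcal/mol fall eight of ten moves: this step lies inside that span. Here the allowance outweighs the class's median move, +2.3 kcal/mol; what carries over to a next step computed alike is the barrier at B3LYP-D3(BJ)/def2-SVP plus the class's median, with an allowance of 2.4 kcal/mol, as an estimate of the barrier at ωB97M-V/def2-TZVP: in eight of ten cases or more a counted step stayed within the allowance. With no median added, this step's two barriers, 46.7 kcal/mol and 49.7 kcal/mol, are 3.0 kcal/mol apart; the sum comes to 49.0 kcal/mol with the median, 0.7 kcal/mol away: within the allowance. This step does not belong to the 46 steps counted.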